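Student: What happens to the atoms in this step, and how should I read what the calculation gives for it?

Tutor: Let us begin with what the drawing shows. In the reactant, `C[C@:2]1(CC#N)[CH:9]=[CH:5][O:6]1`, C2 carries a methyl group and a cyanomethyl group, while C9, next to it, and C5 carry one hydrogen each. The product is `C/[C:2](CC#N)=[CH:9]/[CH:5]=[O:6]`. As drawn, from left to right, this step is a four-electron ring opening of a 2H-oxete.

The reactant is a four-membered ring made of C2, C9, C5 and O6, with a carbon-carbon double bond between C9 and C5, and O6 links C5 to C2. The product is an open chain with an aldehyde at one end: C5 is the aldehyde carbon and O6 its oxygen. The one bond that is gone is O6-C2, and no new pair of atoms becomes bonded. C5-C9 drops to a single bond. C9-C2 rises to a double bond, and O6-C5 rises to a double bond.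

All energies are electronic energies in the gas phase; one set of geometries, optimised at B3LYP-D3(BJ)/def2-SVP, serves both levels; each reaction energy is taken between the reactant and the product, each at its lowest located minimum. This step's reaction energy reads -26.4 kcal/mol at B3LYP-D3(BJ)/def2-SVP and -20.7 kcal/mol at ωB97M-V/def2-TZVP: a shift of +5.7 kcal/mol. Among the 319 steps counted for this class, the median shift is +4.3 kcal/mol and eight of ten fall between +2.6 kcal/mol and +5.8 kcal/mol; among those counted, this step lies inside that span. For a further step of this class, the reaction energy at ωB97M-V/def2-TZVP is estimated as the one at B3LYP-D3(BJ)/def2-SVP plus 4.3 kcal/mol, give or take 1.7 kcal/mol, that span's farthest reach from its median; the margin tells how well the one level can stand in for the other in this class, not how accurate either is. On this step: -26.4 kcal/mol plus 4.3 kcal/mol gives -22.1 kcal/mol, against -20.7 kcal/mol at ωB97M-V/def2-TZVP; the difference, 1.4 kcal/mol, is inside the margin.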